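`Fc1ccc([N:2]=[N+:3]=[N-:1])cc1.OC[C:7]#[CH:8]>>OC[c:7]1[n:1][n:3][n:2](-c2ccc(F)cc2)[cH:8]1`

`Fc1ccc([N:2]=[N+:3]=[N-:1])cc1.Br[C:7]#[CH:8]>>Fc1ccc(-[n:2]2[n:3][n:1][c:7](Br)[cH:8]2)cc1`

Read from left to right, both reactions drawn here are of one class: each is a 1,3-dipolar cycloaddition of an azide to an alkyne.

The hydroxymethyl member and the bromo member share one azide: a benzene ring with fluorine para to an azide chain of three nitrogens, N2 bonded to the ring, N3 in the middle and N1 at the end. The other molecule in each member is a terminal alkyne, with a triple bond between C7 and C8 and a hydrogen on C8. In both reactions two bonds form: N2-C8 joins the ring-bearing nitrogen to the hydrogen-bearing alkyne carbon, and N1-C7 joins the end nitrogen to the other alkyne carbon. No bond breaks as drawn; N3-N1 and C8-C7 remain as bonds of the new ring. The one group that is changed stands on C7, itself an atom of a new bond. The hydroxymethyl member carries a hydroxymethyl group there, attached through its methylene carbon, and the bromo member carries a bromine atom. Each product is a five-membered triazole ring built from N2, N3, N1, C7 and C8, with the fluorophenyl ring on N2, a hydrogen on C8, and on C7 the hydroxymethyl group or the bromine atom.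

Gaps of 1.0 kcal/mol or less are left uncalled; the geometries come from the gas phase for both media; electronic energy and the level B3LYP-D3(BJ)/def2-SVP apply to every barrier here; for either member a barrier is the height above the separated molecules.

The barriers in the gas phase are 12.0 kcal/mol for the hydroxymethyl member and 15.5 kcal/mol for the bromo member, a gap of 3.5 kcal/mol with the hydroxymethyl member as the lower.

In a conductor-like polarizable continuum model of acetonitrile one finds a barrier of 14.7 kcal/mol for the hydroxymethyl member and of 16.5 kcal/mol for the bromo member; between the two lies a gap of 1.8 kcal/mol, the hydroxymethyl member being the lower.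

From the gas phase to the conductor-like model of acetonitrile the hydroxymethyl member's barrier moves by +2.7 kcal/mol and the bromo member's by +1.0 kcal/mol; the bromo member's barrier less the hydroxymethyl member's makes a gap of +3.5 kcal/mol before the change and of +1.8 kcal/mol after, a move of 1.7 kcal/mol.

Among 420 counted pairs that 327 reactions of the class form, a gap moves by 0.3 kcal/mol in the median where a barrier moves by 2.0 kcal/mol (sizes alone), and by 0.8 kcal/mol or less in eight pairs of ten; among the 226 pairs with a called gap in the gas phase the order is the same in the conductor-like model of acetonitrile for 185, the other way round for none and too close to call for 41; this pair is one of those counted.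

As for a further pair of this class, the gap in the conductor-like model of acetonitrile is estimated as the gap in the gas phase, plus or minus 0.8 kcal/mol in eight cases of ten; a single barrier is another matter: its median move, 2.0 kcal/mol, is at least twice the gap's, 0.3 kcal/mol; the 0.8 kcal/mol comes from the spread of the gaps' moves and says nothing of the error of the continuum model.

Here the gap moves by 1.7 kcal/mol, which is beyond the allowance of 0.8 kcal/mol; the order of the two holds, with the hydroxymethyl member the lower in the gas phase as in the conductor-like model of acetonitrile.

How often such an estimate holds was counted on some computed cases of the class; for further cases it may hold less often.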